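Take the ring of five reacting atoms at the saddle point of this step, `C/[N:2]=[N+:3](\C)[N-:8]C.N#C[C:5]#[C:1]C#N>>C[N:2]1[N:3](C)[N:8](C)[C:1](C#N)=[C:5]1C#N`: N2, N3, N8, C1 and C5. As drawn, from left to right, this step is a 1,3-dipolar cycloaddition of an azimine to an alkyne. What can you read off the structures? Each of the three nitrogens carries a methyl group, N3 bears the formal positive charge and N8 the negative one. Each alkyne carbon, C1 and C5, carries a cyano group. Which bonds must form? Two of them: N2-C5 and N8-C1. The drawing also tells you that N2-N3 drops to a single bond, and that the triple bond C5-C1 of the alkyne stands as a double bond in the product.

A barrier is always a barrier at some level, so you ask at which. The saddle point and the minima on both sides were optimised at B3LYP-D3(BJ)/def2-SVP, and every other level here is a single-point energy on those structures. Two questions are open. What does each of the other levels do to the barrier, and how high is the barrier at each? Energies are given in electronic energy at B3LYP-D3(BJ)/def2-SVP in the gas phase and a barrier is counted from the separated molecules, unless something else is named.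

Start with the dispersion term. What does it do here? At B3LYP-D3(BJ)/def2-SVP, in electronic energy, the D3(BJ) dispersion term lowers the barrier, counted from the separated molecules, by 9.1 kcal/mol. Now change functional and basis set in one move: what happens? Going from B3LYP-D3(BJ)/def2-SVP to ωB97M-V/def2-TZVP//B3LYP-D3(BJ)/def2-SVP, in electronic energy in the gas phase, raises the barrier, counted from the separated molecules, by 2.8 kcal/mol.

With the shifts in hand, you can ask for the barriers themselves. How high are they? In the calculation, one set of structures, the saddle point and the minima on both sides as optimised at B3LYP-D3(BJ)/def2-SVP, gives a barrier in electronic energy above the separated molecules in the gas phase of 3.8 kcal/mol at B3LYP-D3(BJ)/def2-SVP, 12.9 kcal/mol at B3LYP/def2-SVP and 6.6 kcal/mol at ωB97M-V/def2-TZVP.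

Now turn to the two ends of the path. What energy lies between the two sides of the drawn reaction? The calculation finds a reaction energy that comes to -55.4 kcal/mol in electronic energy between the separate, relaxed molecules of the two sides at B3LYP-D3(BJ)/def2-SVP in the gas phase. Next comes a reaction energy that comes to -47.3 kcal/mol in electronic energy between the separate, relaxed molecules of the two sides at B3LYP/def2-SVP//B3LYP-D3(BJ)/def2-SVP in the gas phase. Last in the same order of levels stands a reaction energy that comes to -59.1 kcal/mol in electronic energy between the separate, relaxed molecules of the two sides at ωB97M-V/def2-TZVP//B3LYP-D3(BJ)/def2-SVP in the gas phase.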